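Which bonds form and which break in the two reactions that follow, and what does the calculation give for each of them?

The first reaction is `[H]/N=[C:4](\[O:2][C:7]#[N:6])[O:1]C>>C[O:1][N+:6]#[C-:7].N=[C:4]=[O:2]`. One bond forms here, O1-N6, and two bonds break, O2-C7 and C4-O1. C4-O2 rises to a double bond in the same step. The second reaction is `[H]/N=[C:13](\NC)[C:3](=O)[CH3:10]>>[H]/N=[CH:13]\NC.O=[C:3]=[CH2:10]`. One bond forms here too, C13-H10, and two bonds break, C10-H10 and C13-C3. C3-C10 rises to a double bond in the same step.

Start with the reactant of the first reaction, a neutral open chain. Its centre is C4, a carbon that carries three substituents: an imine nitrogen, joined by a double bond and holding one hydrogen; the oxygen O1, which holds a methyl group; and the oxygen O2, which holds a cyano group. The cyano group is C7 and N6, joined by a triple bond, and C7 is the atom tied to O2. N6 is the outer end of the chain and has no other neighbour. Counted along the drawn bonds, O1 and N6 stand four bonds apart: O1 to C4, C4 to O2, O2 to C7 and C7 to N6. The new bond O1-N6 ties the methoxy oxygen to the outer end of the cyano group. The methyl group stays on O1 throughout, and C7 and N6 stay joined to each other. With C4-O1 and O2-C7 broken, the methoxy group has left C4 and the cyano group has left O2. One product is the chain `C[O:1][N+:6]#[C-:7]`: the methyl carbon, O1, N6 and C7 in a row, with a positive formal charge on N6 and a negative formal charge on C7. The reactant as drawn has no formal charges, so this pair of charges is new. The other product is `N=[C:4]=[O:2]`, isocyanic acid, in which C4 holds two double bonds, one to the imine nitrogen and one to O2. Every bond to hydrogen of the reactant is still there in the products: the three on the methyl group and the one on the imine nitrogen.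

The reactant of the second reaction is a neutral amidine that bears an acetyl group. C13 is its centre and also carries three substituents: an imine nitrogen, joined by a double bond and holding one hydrogen; an amine nitrogen, holding one hydrogen and one methyl group; and C3, the carbonyl carbon of the acetyl group. C3 holds a double bond to its oxygen and a single bond to C10, the methyl carbon of the acetyl group. C10 holds three hydrogens, and H10 is one of them. Counted along the drawn bonds, H10 and C13 stand three bonds apart: H10 to C10, C10 to C3 and C3 to C13. The calculation's saddle point has the reacting atoms in a ring of four atoms. C13-C3 is the bond that separates the amidine part from the acetyl part. One product is `[H]/N=[CH:13]\NC`, in which C13 keeps both nitrogens and now holds the former H10 where the acetyl group stood. The other product is `O=[C:3]=[CH2:10]`, ketene, in which C3 holds two double bonds, one to oxygen and one to C10, and C10 holds two hydrogens. Neither product carries a formal charge.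

The two drawings share an outline. Each reactant is a neutral chain built round a carbon with a double bond to a nitrogen that holds one hydrogen. Each holds seven heavy atoms: three carbons, two nitrogens and two oxygens in the first reaction, four carbons, two nitrogens and one oxygen in the second. Each ends as two molecules, and in each one of these two is a carbon with two double bonds. The drawings part in what moves. In the first reaction a methoxy group goes from carbon to nitrogen, and all the bonds that change join carbon, nitrogen or oxygen atoms. In the second reaction a hydrogen goes from carbon to carbon, and all the bonds that change join carbon atoms or carbon to hydrogen. The first reactant holds a triple bond and the second a carbonyl group; the first product side holds formal charges and the second none.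

As a pair, in the second reaction a hydrogen is among the atoms whose bonds form or break, in the first reaction none is; both start from one molecule and end as more than one; the two are paired because their electronic barriers lie within 5.0 kcal/mol, their heavy atoms within three, they share no molecule and are not of one class. In both drawings the imine nitrogen keeps its hydrogen and its double bond to carbon.

All barriers here stand at ωB97M-V/def2-TZVP on geometries from B3LYP-D3(BJ)/def2-SVP in the gas phase; each barrier is counted from the minimum at the reactant end of the path. Zero-point and thermal terms come from a frequency calculation at B3LYP-D3(BJ)/def2-SVP, at 298.15 K. The reactant with the cyano group, which ends as the charged chain and isocyanic acid, comes up first. The first reaction's barrier in kcal/mol: electronic energy 90.0; with zero-point energy 87.6; enthalpy 87.3; free energy (harmonic, 1 atm) 88.3; free energy (low modes after Grimme, 1 M) 88.1. For the second reaction, in kcal/mol: 88.1 in electronic energy, 83.7 with zero-point energy, 83.5 as an enthalpy, 84.3 as a free energy (harmonic, 1 atm), 84.0 as a free energy (low modes after Grimme, 1 M). Each left-hand side in the two drawings holds one molecule, and each right-hand side holds two. Moving the standard state from 1 atm to 1 M leaves both free-energy barriers as they are: in each reaction one species goes in and one saddle point comes out. What is left of the last step once the standard state is set aside, about -0.2 in the first reaction and about -0.2 kcal/mol in the second, is the low modes' treatment after Grimme.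

The first reaction's barrier is the higher in both: by 1.9 kcal/mol in electronic energy and by 4.1 kcal/mol in free energy (low modes after Grimme, 1 M), a gap wider by 2.2 kcal/mol. Zero-point energy changes the first reaction's barrier less the second's by +2.0, the step to enthalpy by -0.1, the step to free energy by +0.2 and the last step by +0.1 kcal/mol: +2.2 kcal/mol in all, from +1.9 kcal/mol in electronic energy to +4.1 kcal/mol in free energy (low modes after Grimme, 1 M); a plus raises the first reaction's barrier against the second's. No other step moves the gap as far as zero-point energy does; among pairs of this kind (a hydrogen at the changing bonds in one reaction alone; both from one molecule to more than one) drawn as this one is, computed alike, in which one step leads at all, it is that step in 81 of every 100. Zero-point energy shifts the second reaction's barrier by -4.4 and the first reaction's by -2.4 kcal/mol; 2.0 kcal/mol lies between the two steps, and the lower one is the second reaction's.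

C10-H10 sits on the methyl carbon of the acetyl group, the carbon that C3 holds beside its carbonyl oxygen. Above 2,500 cm-1 the first reaction has four modes in the reactant and four at the saddle point, the second eight and seven; in both the first count equals the number of bonds to hydrogen atoms; C10-H10, the one bond to hydrogen that breaks in the second reaction, stands beside one such mode that is missing at its saddle point; the first reaction has no bond to hydrogen that breaks and keeps every such mode. The cyano reactant bears its bonds to hydrogen on one methyl group and on the imine nitrogen; the amidine bears them on two methyl groups and on its two nitrogens. Between stretches of bonds to hydrogen and everything else, the first reaction's zero-point step has +0.1 from the modes above 2,500 cm-1 and -2.5 kcal/mol from all other modes together, the second's -4.4 and 0.0 kcal/mol: the part of the modes above 2,500 cm-1 is the lower in the second reaction, by 4.5 kcal/mol. In the drawing with ketene on the right, H10 passes from C10 to C13. In this pair, as in 82 of 100 of its kind, the lower zero-point step is that of the reaction with a hydrogen among the atoms whose bonds form or break; here every pair of the kind is counted, whichever step leads, and only the two zero-point steps are compared. Stretches of bonds to hydrogen make up the modes above 2,500 cm-1; the second reaction's saddle point has one such stretch fewer than the reactant, that of the bond to hydrogen that breaks, and that stretch's zero-point energy comes off the barrier; all other modes together take back 2.5 kcal/mol of the 4.5 kcal/mol that the modes above 2,500 cm-1 put between the two zero-point steps.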